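`CCC[C@H:7]1[CH2:9][CH2:8][C:3]1=O`

The bonds at stake, C7-C9, C8-C3, C7-C3 and C9-C8, are read from the labelled reaction `CCC[C@H:7]1[CH2:9][CH2:8][C:3]1=O>>CCC[CH:7]=[C:3]=O.[CH2:9]=[CH2:8]`. As drawn, from left to right, this step is a [2+2] cycloreversion of a cyclobutanone to a ketene and an alkene. The reactant `CCC[C@H:7]1[CH2:9][CH2:8][C:3]1=O` is a ketone with a four-membered ring, whose atoms run C3, C7, C9, C8 and back to C3. The product side holds two molecules: the ketene `CCC[CH:7]=[C:3]=O`, in which C7, C3 and the oxygen are linked by two double bonds, and ethene `[CH2:9]=[CH2:8]`, built from C9 and C8. C7-C9 breaks, and C8-C3 breaks. C7-C3 rises to a double bond in the ketene, and C9-C8 rises to a double bond in ethene. C7 carries a propyl chain and one hydrogen, and it is the one stereocentre of the reactant as drawn; the ketene has none. C3 bears the carbonyl oxygen. C8 and C9 are methylene carbons, each with two hydrogens. One set of geometries, optimised at B3LYP-D3(BJ)/def2-SVP, serves both levels; reaction energies are differences between the separate, relaxed molecules of the two sides; electronic energies in the gas phase are used throughout. This step's reaction energy reads 28.1 kcal/mol at M06-2X/def2-TZVP and 30.4 kcal/mol at ωB97M-V/def2-TZVP: the reaction energy shifts by +2.3 kcal/mol. In this class, with 53 steps counted, the shift has a median of +2.3 kcal/mol, eight of ten from +2.0 kcal/mol to +2.7 kcal/mol; this step is among those counted and lies inside that span. For a further step of this class, its reaction energy at M06-2X/def2-TZVP plus 2.3 kcal/mol stands for the one at ωB97M-V/def2-TZVP; the margin is 0.4 kcal/mol, as far as that span reaches from the median; such a margin covers the move from one level to the other and says nothing of the error left at the second. Worked on this step, 28.1 kcal/mol plus 2.3 kcal/mol makes 30.4 kcal/mol: the value at ωB97M-V/def2-TZVP, to the tenth.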